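`C[Si](C)(C)[C:2]1=[CH:3][S:7][C@H:4]1C>>C[Si](C)(C)/[C:2](=[CH:4]\C)[CH:3]=[S:7]`

`COc1ccc([C:2]2=[CH:3][S:7][C@@H:4]2C)cc1>>COc1ccc(/[C:2]([CH:3]=[S:7])=[CH:4]\C)cc1`

The two reactions drawn here belong to one class: read from left to right, each is a four-electron ring opening of a 2H-thiete.

One change separates the two structures: the trimethylsilyl member has a trimethylsilyl group on C2, bound through silicon, and the 4-methoxyphenyl member has a 4-methoxyphenyl group there, bound through a carbon of the benzene ring, with the methoxy group para to that attachment. Each reactant is a four-membered ring of three carbons and one sulfur. Going round it: C2, C3, S7, C4, and back to C2. C2 and C3 are joined by the ring double bond, C3 carries one hydrogen, and C4 carries one hydrogen and a methyl group. In both reactions one bond breaks and none forms: S7-C4 breaks and the ring opens. In the same step S7-C3 rises to a double bond, C2-C4 rises to a double bond, and C3-C2 drops to a single bond. The changed group sits on C2, which is no end of the breaking bond: it is bonded to C4, one end of S7-C4, and it is an end of both C2-C4 and C3-C2. Each product is an open chain: C3 is a thioaldehyde carbon double-bonded to S7 and attached to C2, and C2 is double-bonded to C4, which keeps its methyl group.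

The geometries come from the gas phase for both media; the kind of energy and the level stay the same throughout: electronic energy, at B3LYP-D3(BJ)/def2-SVP; the zero of both barriers is the reactant at its lowest located minimum; no lower barrier is named where the two lie within 1.0 kcal/mol.

The trimethylsilyl member's barrier stands at 20.6 kcal/mol and the 4-methoxyphenyl member's at 22.3 kcal/mol in the gas phase, a gap of 1.7 kcal/mol with the trimethylsilyl member as the lower.

For the trimethylsilyl member the barrier in a conductor-like polarizable continuum model of acetonitrile is 18.6 kcal/mol, for the 4-methoxyphenyl member it is 21.2 kcal/mol; the gap is 2.6 kcal/mol, and the lower barrier is the trimethylsilyl member's.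

Between the gas phase and the conductor-like model of acetonitrile the two barriers move by -2.0 kcal/mol (the trimethylsilyl member) and -1.1 kcal/mol (the 4-methoxyphenyl member): the gap (the 4-methoxyphenyl member's barrier less the trimethylsilyl member's) goes from +1.7 kcal/mol to +2.6 kcal/mol and so moves by 0.9 kcal/mol.

For the 123 pairs counted in this class, which 100 reactions make up, a gap moves by 0.4 kcal/mol in the median where a barrier moves by 1.2 kcal/mol (sizes alone), and by 1.0 kcal/mol or less in eight pairs of ten; of the 78 pairs with a called gap in the gas phase the order is the same in the conductor-like model of acetonitrile for 73, the other way round for none and too close to call for 5; this pair is one of those counted.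

Turning to a further pair of the class, the estimate of the gap in the conductor-like model of acetonitrile is the gap in the gas phase, to within 1.0 kcal/mol in eight cases of ten; the barriers themselves move at least twice as far: 1.2 kcal/mol in the median against 0.4 kcal/mol; how true the continuum model is lies outside these numbers.

Here the gap moves by 0.9 kcal/mol, which is within the allowance of 1.0 kcal/mol; and the order stands: the lower barrier is the trimethylsilyl member's in the gas phase and in the conductor-like model of acetonitrile.

How often such an estimate holds was counted on some computed cases of the class; for further cases it may hold less often.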